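`C[C:7]([CH:3]=[CH2:4])=[CH2:8].Brc1ccc(C[CH:9]=[O:6])cc1`

The carbonyl carbon C9 of each aldehyde in this series carries one hydrogen and one methylene group, and the part that varies stands on that methylene group, never on C9 itself. The carbonyl oxygen O6 carries nothing but its bond to C9. The partner is the same in all four members: the diene `[CH2:4]=[CH:3][C:7](=[CH2:8])C`, whose methyl group sits on C7, between the two double bonds, with C4 and C8 as its two methylene ends. For the 4-bromophenyl member, with the aldehyde `O=CCc1ccc(Br)cc1`, the whole reaction is drawn as `C[C:7]([CH:3]=[CH2:4])=[CH2:8].Brc1ccc(C[CH:9]=[O:6])cc1>>C[C:7]1=[CH:3][CH2:4][O:6][C@@H:9](Cc2ccc(Br)cc2)[CH2:8]1`. Two bonds form in every member: C8-C9 joins one methylene end of the diene to the carbonyl carbon, and C4-O6 joins the other methylene end to the carbonyl oxygen. C7-C3 rises to a double bond, while C8-C7, C3-C4 and C9-O6 each drop to a single bond. The reacting atoms make a ring of six atoms at the transition state of each member. The product of each is a ring of six atoms with one oxygen in it, and the old aldehyde carbon now carries the varied group through its methylene link.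

What differs lies one carbon away from the reacting carbon. Three members bear a ring on the methylene group, and one bears a single halogen atom. The 4-bromophenyl member has a benzene ring with bromine at the position opposite the point of attachment. The two furyl members share a five-membered ring with one oxygen and differ in where that ring is attached: the 3-furyl aldehyde `O=CCc1ccoc1` is joined one atom removed from the carbon next to the ring oxygen, and the 2-furyl aldehyde `O=CCc1ccco1` is joined at that carbon. The fluoro member `O=CCF` has fluorine directly on the methylene carbon.

From these drawings alone, a forecast can be built. The forecaster reasoned that a plain aliphatic aldehyde would be a poor partner for a diene, and that the barrier would depend on how strongly the varied group pulled electron density from the carbonyl. The forecaster expected that fluorine would polarize the carbonyl most and give the lowest barrier of the four. The 4-bromophenyl member should come next, with mild withdrawal through its ring and a flat surface that would add contact with the diene. The forecaster judged that the 2-furyl group would be the better acceptor of the two furyl groups, with its point of attachment next to the ring oxygen. The forecaster thought that both furyl rings would offer less contact with the diene than the bromophenyl ring. The 3-furyl member was expected to have the highest barrier of the set.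

The next question is how high the four barriers stand. Unless something else is named, barriers are counted from the separated molecules and given in electronic energy, in the gas phase, at ωB97M-V/def2-TZVP//B3LYP-D3(BJ)/def2-SVP. The blind forecast that the barriers would rise in the order the fluoro member, the 4-bromophenyl member, the 2-furyl member and the 3-furyl member does not hold: in rising order of the barrier in electronic energy above the separated molecules at ωB97M-V/def2-TZVP//B3LYP-D3(BJ)/def2-SVP in the gas phase: the fluoro member, 20.8 kcal/mol; the 2-furyl member, 22.8 kcal/mol; the 3-furyl member, 24.1 kcal/mol, and the 4-bromophenyl member, 24.4 kcal/mol, about the same. The four values span a range of 3.6 kcal/mol between the lowest and the highest value of the barrier in electronic energy above the separated molecules at ωB97M-V/def2-TZVP//B3LYP-D3(BJ)/def2-SVP in the gas phase in the series. The same four structures also give a range of 4.4 kcal/mol between the lowest and the highest value of the barrier in electronic energy above the separated molecules at B3LYP-D3(BJ)/def2-SVP in the gas phase in the series.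

Attention now moves to the transition states themselves. For this part, the bond orders are of Wiberg's kind, in the IAO basis, at B3LYP-D3(BJ)/def2-SVP. C8-C9 has covered 48% of the way to its product bond order at the transition state of the 4-bromophenyl member, and C4-O6 has covered 33% of the way to its product bond order. The two furyl members come next: on average the two forming bonds stand at 42% of their change in bond order at the transition state of the 3-furyl member, and on average the two forming bonds stand at 42% of their change in bond order at the transition state of the 2-furyl member. C8-C9 has covered 48% of the way to its product bond order at the transition state of the fluoro member, and C4-O6 has covered 32% of the way to its product bond order. At the transition state of the fluoro member, C4-O6 is less advanced than C8-C9. On the position along the path, the transition state of the 4-bromophenyl member is central, the transition state of the 3-furyl member is central, and the transition state of the 2-furyl member is central. The transition state of the fluoro member is early. How evenly the two bonds change is expressed by one further number. The calculation assigns a synchronicity of 0.82 at the transition state of the 4-bromophenyl member, a synchronicity of 0.85 at the transition state of the 3-furyl member and a synchronicity of 0.83 at the transition state of the 2-furyl member. The remaining value is a synchronicity of 0.80 at the transition state of the fluoro member.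

The last quantity compares the two ends of the reaction, the open partners and the closed ring. Ring closure comes with a reaction energy of -29.4 kcal/mol in electronic energy between the separate, relaxed molecules of the two sides at ωB97M-V/def2-TZVP//B3LYP-D3(BJ)/def2-SVP in the gas phase for the 4-bromophenyl member. Beside it stands a reaction energy of -28.4 kcal/mol in electronic energy between the separate, relaxed molecules of the two sides at ωB97M-V/def2-TZVP//B3LYP-D3(BJ)/def2-SVP in the gas phase for the 3-furyl member. The third value is a reaction energy of -30.1 kcal/mol in electronic energy between the separate, relaxed molecules of the two sides at ωB97M-V/def2-TZVP//B3LYP-D3(BJ)/def2-SVP in the gas phase for the 2-furyl member. The fourth is a reaction energy of -30.6 kcal/mol in electronic energy between the separate, relaxed molecules of the two sides at ωB97M-V/def2-TZVP//B3LYP-D3(BJ)/def2-SVP in the gas phase for the fluoro member. Does the reaction energy go along with the barrier here? Among the four members, in every pair that differs in both, the lower barrier in electronic energy above the separated molecules at ωB97M-V/def2-TZVP//B3LYP-D3(BJ)/def2-SVP in the gas phase goes with the lower reaction energy between the separate, relaxed molecules of the two sides; in two further pairs the barrier differs though the reaction energy does not.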